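`C[C:3]#[N+:6][C-:5](C1CC1)[C:2](C)=[O:9]>>C[c:3]1[n:6][c:5](C2CC2)[c:2](C)[o:9]1`

`C[C:3]#[N+:6][C-:5](C)[C:2](C)=[O:9]>>C[c:3]1[n:6][c:5](C)[c:2](C)[o:9]1`

The two reactions drawn here belong to one class: read from left to right, each is a ring closure of a C-acyl nitrile ylide to an oxazole.

The cyclopropyl member and the methyl member differ at one place: the group on C5 is a cyclopropyl group in the cyclopropyl member and a methyl group in the methyl member. Everything else in the drawings is the same. The reacting backbone of each starting molecule is an open chain. A methyl group is on C3, C3 is triple-bonded to N6, and N6 is bonded to C5. N6 carries the formal positive charge and C5 the formal negative charge. C5 also holds an acetyl group, whose carbonyl carbon is C2 and whose oxygen is O9; C2 has its own methyl group. In both reactions the new bond C3-O9 forms and closes the ring. No bond breaks as drawn. In the same step C3-N6 goes from a triple to a double bond, C2-O9 drops to a single bond and C5-C2 rises to a double bond. C5 takes no part in the new bond: it is bonded to N6 and C2, and those two atoms are each bonded to one end of C3-O9. Each product is an oxazole, a five-membered ring holding one oxygen and one nitrogen. The ring runs O9, C3, N6, C5, C2. The cyclopropyl member gives a cyclopropyl group on C5 and methyl groups on C3 and C2; the methyl member gives methyl groups on all three ring carbons.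

A barrier means, for both members, the height above the reactant at its lowest located minimum; the barriers are given at B3LYP-D3(BJ)/def2-SVP, in the gas phase, all of them; no structure is optimised anew for the other kind of energy: geometries and harmonic frequencies are those of B3LYP-D3(BJ)/def2-SVP; at 1.0 kcal/mol or less a gap counts as too close to call; for the free energies every molecule counts as an ideal gas at 1 atm and 298.15 K.

In electronic energy the calculation gives 3.7 kcal/mol for the cyclopropyl member and 2.1 kcal/mol for the methyl member; the methyl member's is the lower by 1.6 kcal/mol.

For the cyclopropyl member the barrier in free energy is 4.2 kcal/mol, for the methyl member it is 2.7 kcal/mol; between the two lies a gap of 1.5 kcal/mol, the methyl member being the lower.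

The barriers move by +0.5 kcal/mol for the cyclopropyl member and by +0.6 kcal/mol for the methyl member between electronic energy and free energy; the gap between the two, counted as the methyl member's barrier less the cyclopropyl member's, changes from -1.6 kcal/mol to -1.5 kcal/mol, by 0.1 kcal/mol.

For the 39 pairs counted in this class, which 40 reactions make up, 0.8 kcal/mol is the median size of a barrier's move and 0.4 kcal/mol that of a gap's; eight of ten gaps move by 0.9 kcal/mol or less; 22 of the pairs have a gap that is called in electronic energy: in free energy the order is kept in 16 of these, turned round in none and too close to call in 6; this pair is one of those counted.

For a further pair of this class, the gap in electronic energy stands for the gap in free energy, give or take 0.9 kcal/mol in eight cases of ten; a barrier by itself moves by 0.8 kcal/mol in the median, at least twice as far as a gap (0.4 kcal/mol); these numbers are on the change of the kind of energy alone, not on how true the harmonic treatment is.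

This pair's own move of the gap, 0.1 kcal/mol, lies within the 0.9 kcal/mol that covers eight cases of ten; and the order stands: the lower barrier is the methyl member's in electronic energy and in free energy.

How often such an estimate holds was counted on some computed cases of the class; for further cases it may hold less often.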